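`C[CH:2](C)[CH2:3][NH:7][CH2:5]N`

Two methyl groups sit on C2, and an amino group sits on C5, in the step drawn as `C[CH:2](C)[CH2:3][NH:7][CH2:5]N>>N/[CH:5]=[NH+:7]/[CH2-:3].C[CH2:2]C`. In this step, as in every member of its class, a carbon-hydrogen bond forms, a carbon-carbon bond breaks, a carbon-hydrogen bond breaks and a carbon-nitrogen single bond becomes a double bond; the members are steps that start from one molecule, all from two public data sets and recomputed here. In the steps of one class the same bonds change and the same ones share an atom; the members have at most 10 non-hydrogen atoms. The reactant is one open chain that carries no formal charge. C2 is a methine carbon: besides its two methyl groups it bears one hydrogen and is bonded to the methylene carbon C3. C3 is bonded to N7, a secondary amine nitrogen that bears one hydrogen. N7 is bonded to C5, a carbon that bears the amino group and two hydrogens, one of which is H5. C5 thus stands between two nitrogens, and C2 and C5 lie three bonds apart along the chain, linked through C3 and N7. The one chain gives two molecules. The C2-C3 bond breaks, the C5-H5 bond breaks, and C2-H5 forms. At the saddle point the reacting atoms C2, C3, N7, C5 and H5 form a ring of five atoms. On the side of C2 the product is propane, `C[CH2:2]C`, in which C2 now bears two methyl groups and two hydrogens. In the other product, `[CH2-:3]/[NH+:7]=[CH:5]/N`, C5-N7 rises to a double bond. There C5 bears one hydrogen and the amino group, N7 bears one hydrogen and a formal positive charge, and C3 is a methylene end with a formal negative charge. The two barriers are taken from the minimum at the reactant end of the path; one level serves throughout, B3LYP-D3(BJ)/def2-SVP, for geometries and harmonic frequencies too; free energies are for an ideal gas at 1 atm, 298.15 K; in this class one molecule passes through the saddle point. The Gibbs free energy of activation is the electronic barrier plus the changes in zero-point energy and thermal enthalpy, plus the entropy term, which is minus the temperature times the change in entropy. This step's barrier is 79.5 kcal/mol in electronic energy and 72.8 kcal/mol in free energy: a correction of -6.7 kcal/mol. Taken alone the entropy term amounts to -1.0 kcal/mol; with one molecule, translation is kept and rotation nearly so, and what changes is vibration. In the 69 steps counted for this class the median correction is -6.3 kcal/mol, four in five from -7.3 kcal/mol to -4.1 kcal/mol; this step's correction lies inside that range. On a further step of the class take 6.3 kcal/mol off the electronic barrier and keep a margin of 2.2 kcal/mol: that held in at least four of five counted steps. For this step the median correction gives 73.2 kcal/mol, the computed barrier 72.8 kcal/mol: a gap of 0.4 kcal/mol, inside the margin. B3LYP-D3(BJ)/def2-SVP puts this step's electronic barrier too low: on the same geometries ωB97M-V/def2-TZVP gives 88.3 kcal/mol.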